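This case can be opened from the drawn structures alone, beginning with the groups on and beside the reacting atoms. In `O=C1CC[N+:4](=[CH2:9])[N-:6]1`, N6 carries the negative formal charge and stands next to the ring carbonyl carbon, whereas N4 carries the positive formal charge and a double bond to the methylene carbon C9. The ring of that molecule has five atoms: the carbonyl carbon, two methylene carbons and two nitrogens. In `C/[CH:2]=[CH:3]/[N+](=O)[O-]`, C2 and C3 are joined by the double bond, a methyl group sits on C2 and a nitro group sits on C3. The step as drawn is `O=C1CC[N+:4](=[CH2:9])[N-:6]1.C/[CH:2]=[CH:3]/[N+](=O)[O-]>>C[C@H:2]1[N:6]2C(=O)CC[N:4]2[CH2:9][C@@H:3]1[N+](=O)[O-]`.

As drawn, from left to right, this step is a 1,3-dipolar cycloaddition of an azomethine imine to an alkene.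

Two bonds form, C9-C3 and N6-C2. C9-N4 drops to a single bond, and C3-C2 drops to a single bond. In `C[C@@H:2]1[C@@H:3]([N+](=O)[O-])[CH2:9][N:4]2CCC(=O)[N:6]12` the methyl group and the nitro group stand on neighbouring carbons, C2 and C3, and C9 is the methylene carbon between C3 and N4. The molecule has two fused five-membered rings that share the nitrogen-nitrogen bond.

The drawing leaves open how the energy runs along the path, and for that the account turns to the calculation. Bond orders are Wiberg bond orders in the IAO basis. What follows is electronic energy at B3LYP-D3(BJ)/def2-SVP in the gas phase, with each barrier counted from the complex of the two partners, wherever nothing else is named.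

In the calculation, the pairs to watch are C9 with C3 and N6 with C2: 24% of the way along the stretch of the path in which the bonds change, the electronic energy at B3LYP-D3(BJ)/def2-SVP in the gas phase lies 6.4 kcal/mol above the complex of the two partners; C9-C3 measures 2.60 Å (bond order 0.10), N6-C2 measures 2.26 Å (0.19).

Where does the transition state lie? The transition state is reached at 48% of the stretch of the path in which the bonds change. Is that early or late? Early or late is judged here by the bond orders: on average the two forming bonds have come 37% of their way at the transition state (early under 40%, late over 60%), which makes it early; the place on the way, in per cent of the stretch, is a second measure. The transition state at C9, C3, N6 and C2 has the endo shape, with the nitro group on C3 as the reference.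

How high is the climb to this saddle point? The calculation puts it at a 10.4 kcal/mol barrier in electronic energy above the complex of the two partners at B3LYP-D3(BJ)/def2-SVP in the gas phase. Beside it stands a 12.9 kcal/mol barrier in electronic energy above the complex of the two partners at ωB97M-V/def2-TZVP//B3LYP-D3(BJ)/def2-SVP in the gas phase. Along the path the bonds change in one stage.

Past the saddle point, the pairs C9 with C3 and N6 with C2 come back into view: 76% of the way along the stretch of the path in which the bonds change, the electronic energy at B3LYP-D3(BJ)/def2-SVP in the gas phase lies 3.5 kcal/mol below the complex of the two partners; C9-C3 measures 1.90 Å (bond order 0.72), N6-C2 measures 1.67 Å (0.80).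

The point at 76% of that stretch is not the path's end: its energy stands 24.8 kcal/mol above the minimum at the product end of the path. The calculation gives a reaction energy that comes to -28.3 kcal/mol in electronic energy between the minima at the two ends of the path at B3LYP-D3(BJ)/def2-SVP in the gas phase.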